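Notes on this one. The bonds to make and break can be read off `CCc1ccc[c:9]([O:6][C:2](SC)=[S:5])c1>>CCc1ccc[c:9]([S:5][C:2](SC)=[O:6])c1`: C9-S5 has to form and C9-O6 has to break. The step drawn here, read from left to right, is a 1,3 shift of an aryl group from oxygen to sulfur in O-aryl thiono compounds. The reactant `CCc1ccc[c:9]([O:6][C:2](=[S:5])SC)c1` is a benzene ring with two substituents, meta to each other. One is an ethyl group. The other hangs on C9: it is O6, a singly bonded oxygen that links C9 to C2. C9 bears no hydrogen, and both its ring neighbours do. C2 has three partners: O6, S5 through a double bond, and a methylsulfanyl group through a single bond. S5 bears nothing else, and the chain of reacting atoms runs C9, O6, C2, S5, with C9 and S5 at its two ends. O6-C2 rises to a double bond. C2-S5 drops to a single bond. New in the product `CCc1ccc[c:9]([S:5][C:2](=[O:6])SC)c1`: the ring carbon C9 now bears S5, S5 now links C9 to C2, and O6 is a carbonyl oxygen with C2 as its one partner. Counted from the reactant at its lowest located minimum: electronic energies, gas phase, geometries from B3LYP-D3(BJ)/def2-SVP throughout. From M06-2X/def2-TZVP to ωB97M-V/def2-TZVP this step's barrier goes from 44.5 kcal/mol to 42.0 kcal/mol: by -2.5 kcal/mol. In its class 253 steps are computed alike, median move -2.6 kcal/mol; eight of ten moves range from -2.8 kcal/mol to -2.4 kcal/mol: this step lies inside that span. On a next step computed alike the M06-2X/def2-TZVP barrier and the class's median together estimate the barrier that ωB97M-V/def2-TZVP would give, allowance 0.2 kcal/mol: the sum lay that near in eight of ten or more of the steps counted. Left as it stands, this step's 44.5 kcal/mol at M06-2X/def2-TZVP lies 2.5 kcal/mol from its barrier at ωB97M-V/def2-TZVP; the sum comes to 41.9 kcal/mol with the median, 0.1 kcal/mol away: within the allowance. This step is one of the 253 steps counted.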